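Same starting structures on both paths, `COC(=O)c1cccc([C:9]#[N+:1][S-:2])c1` and `CO[CH:7]=[CH2:8]`; what differs is which carbon of the double bond goes to which end of the other molecule. Reading the structures: the ester-bearing molecule has a chain C9, N1, S2, with a triple bond C9-N1, a positive charge drawn on N1 and a negative charge drawn on S2. C9 hangs on the benzene ring. The other molecule has a double bond C7-C8, with the methoxy group on C7 and two hydrogens on C8. Four atoms carry the new bonds on either path: C9 and S2 at the ends of the chain, C7 and C8 on the double bond. N1 gets no new bond; it stays between C9 and S2. The ester group and the benzene ring change no bond on either path.

The fork itself. On the substituted carbon at sulfur path, `COC(=O)c1cccc([C:9]#[N+:1][S-:2])c1.CO[CH:7]=[CH2:8]>>COC(=O)c1cccc([C:9]2=[N:1][S:2][C@H:7](OC)[CH2:8]2)c1`, C9-C8 forms and S2-C7 forms, and the carbon with the methoxy group ends up bonded to sulfur in `COC(=O)c1cccc(C2=NS[C@H](OC)C2)c1`. On the substituted carbon at carbon path, `COC(=O)c1cccc([C:9]#[N+:1][S-:2])c1.CO[CH:7]=[CH2:8]>>COC(=O)c1cccc([C:9]2=[N:1][S:2][CH2:8][C@@H:7]2OC)c1`, C9-C7 forms and S2-C8 forms, and the carbon with the methoxy group ends up bonded to C9 in `COC(=O)c1cccc([C:9]2=[N:1][S:2][CH2:8][C@@H:7]2OC)c1`. Each product is a five-membered ring holding one sulfur, one nitrogen and three carbons. On both paths C7-C8 drops to a single bond, and C9-N1, drawn as a triple bond in the reactant, is drawn as a double bond in each product. Only the two new bonds tell the paths apart.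

Open questions for these notes. How long are the new bonds at each saddle point, and how far have they come? How high is each barrier? Which path has the lower one, and what differs between the two transition states?

Take the substituted carbon at sulfur path now. One convention for talking about progress: the bond orders are of Wiberg's kind, in the IAO basis, at B3LYP-D3(BJ)/def2-SVP. The optimised structure has lengths of 2.24 Å for C9-C8 and 3.02 Å for S2-C7 at the transition state of the substituted carbon at sulfur path. The two forming bonds have made 23% of their change in bond order on average.

Now the other path, where the two ends of the double bond trade partners. Its saddle point shows lengths of 2.19 Å for C9-C7 and 2.66 Å for S2-C8 at the transition state of the substituted carbon at carbon path. The two forming bonds have made 32% of their change in bond order on average.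

Geometry done; on to the energies. What follows is electronic energy at ωB97M-V/def2-TZVP on geometries from B3LYP-D3(BJ)/def2-SVP in the gas phase wherever nothing else is named, with each barrier counted from the separated molecules. How high are the two barriers? In the calculation, from the substituted carbon at carbon path to the substituted carbon at sulfur path the barrier in electronic energy above the separated molecules at ωB97M-V/def2-TZVP//B3LYP-D3(BJ)/def2-SVP in the gas phase goes down by 4.2 kcal/mol, from 12.9 kcal/mol to 8.7 kcal/mol. The substituted carbon at sulfur path is favoured over the substituted carbon at carbon path, of the paths computed.

What separates the two transition states? One question at a time. Where do they stand on their paths? The transition state is early in both paths. How do the forming bonds compare, side by side? The mean share of their change in bond order that the two forming bonds have made at the transition state of the substituted carbon at sulfur path, 23%, is smaller than that at the transition state of the substituted carbon at carbon path, 32%. And how evenly do the two forming bonds move on each path? The synchronicity at the transition state of the substituted carbon at carbon path, 0.95, is larger than that at the transition state of the substituted carbon at sulfur path, 0.76.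

The two rings also differ in where the methoxy group stands, next to sulfur in one and next to the carbon of the ring's double bond in the other. What does that come to over the whole reaction? The reaction energy in electronic energy between the separate, relaxed molecules of the two sides at ωB97M-V/def2-TZVP//B3LYP-D3(BJ)/def2-SVP in the gas phase on the substituted carbon at sulfur path, -51.6 kcal/mol, is lower than that on the substituted carbon at carbon path, -48.0 kcal/mol.

One last check for later rereading: how far does the gap hang on the level? The barrier in electronic energy above the separated molecules at B3LYP-D3(BJ)/def2-SVP in the gas phase on the substituted carbon at sulfur path, 3.3 kcal/mol, is lower than that on the substituted carbon at carbon path, 7.8 kcal/mol.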